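Exam question: for the reaction `[CH:4]#[N+:5][S-:7].CO[C@@H](C)[CH:2]=[O:1]>>CO[C@@H](C)[C@H:2]1[S:7][N:5]=[CH:4][O:1]1`, where does the transition state lie on the path from the reactant end to the product end, and how high is the barrier?

Two bonds have to be made, C4-O1 and S7-C2, and none has to be broken outright: C4-N5 is drawn as a triple bond on the left and as a double bond on the right, and O1-C2 drops to a single bond. The molecule `[CH:4]#[N+:5][S-:7]` is a chain of three heavy atoms: C4 carries one hydrogen, N5 stands in the middle with a formal positive charge, and S7 stands at the other end with a formal negative charge. The molecule `CO[C@@H](C)[CH:2]=[O:1]` holds an aldehyde group, with C2 double-bonded to O1 and carrying one hydrogen; the carbon next to C2 bears a methoxy group and a methyl group. C4 is to bond to O1 and S7 to C2, so the two ends of the chain close onto the two atoms of the carbonyl group. In `CO[C@@H](C)[C@H:2]1[S:7][N:5]=[CH:4][O:1]1` the atoms are linked in the sequence C2, S7, N5, C4, O1 and back to C2. The drawn product is thus a five-membered ring. C2 there bears four different groups.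

The step drawn here, read from left to right, is a 1,3-dipolar cycloaddition of a nitrile sulfide to a carbonyl group.

Following the path calls for a convention on energies and on bond orders. Unless something else is named, an energy here is an electronic energy at B3LYP-D3(BJ)/def2-SVP in the gas phase, and a barrier is counted from the complex of the two partners. By bond order is meant the Wiberg bond order in the IAO basis, by charge the IAO charge. Along the path the bonds change in one stage.

Take the two pairs of atoms that have to join, C4 with O1 and S7 with C2: in the calculation, at 24% of the stretch of the path in which the bonds change the electronic energy at B3LYP-D3(BJ)/def2-SVP in the gas phase is 6.6 kcal/mol above the complex of the two partners, with C4-O1 at 2.28 Å (bond order 0.10), S7-C2 at 2.71 Å (0.18).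

Where does the transition state lie? The transition state comes at 44% of the stretch of the path in which the bonds change. How far have C4-O1 and S7-C2 come there? The two forming bonds have made 31% of their change in bond order at the transition state, on average: by that measure (under 40% early, over 60% late) it is early; where it lies on the way, in per cent of the stretch, is another measure. How high is the transition state? The climb comes out as a barrier of 9.3 kcal/mol in electronic energy above the complex of the two partners at B3LYP-D3(BJ)/def2-SVP in the gas phase, and beside it stands a barrier of 10.3 kcal/mol in electronic energy above the complex of the two partners at ωB97M-V/def2-TZVP//B3LYP-D3(BJ)/def2-SVP in the gas phase.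

Looking again at C4 with O1 and S7 with C2, at 50% of the stretch of the path in which the bonds change the electronic energy at B3LYP-D3(BJ)/def2-SVP in the gas phase is 8.9 kcal/mol above the complex of the two partners, with C4-O1 at 1.92 Å (bond order 0.37), S7-C2 at 2.52 Å (0.41).

The point at 50% of that stretch is not the path's end: its energy stands 39.6 kcal/mol above the minimum at the product end of the path. The calculation gives a reaction energy of -30.7 kcal/mol in electronic energy between the minima at the two ends of the path at B3LYP-D3(BJ)/def2-SVP in the gas phase. This step's reaction energy is better taken from ωB97M-V/def2-TZVP, which on the same geometries gives -38.6 kcal/mol.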